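In `CS[C:8](=[S:2])[O:7][C:9](C)(C)[CH:4](C)C>>CS[C:8]([SH:2])=[O:7].C[C:9](C)=[C:4](C)C`, H4-S2 has to be made, and H4-C4 and C9-O7 have to be broken. The step drawn here, read from left to right, is a Chugaev elimination.

The reactant `CS[C:8](=[S:2])[O:7][C:9](C)(C)[CH:4](C)C` is a single uncharged molecule, and every bond that changes lies along one chain of atoms in it: S2, C8, O7, C9, C4, H4. S2 and H4 stand at the two ends of that chain. C8 carries S2 by a double bond, O7 by a single bond, and a methylthio group that keeps its place through the step. O7 links C8 to C9. C9 bears O7, C4 and two methyl groups, and it has no hydrogen. C4 bears C9, two methyl groups and H4, which is its one hydrogen. The hydrogen that S2 takes up therefore sits on the carbon next to the one that carries O7. At the saddle point the reacting atoms form a ring of six atoms: S2, C8, O7, C9, C4 and H4.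

Three further bonds change order, and they complete the two products. O7-C8 rises to a double bond and C8-S2 drops to a single bond, which leaves `CS[C:8](=[O:7])[SH:2]`, with the former H4 now on S2 and O7 parted from C9. C4-C9 rises to a double bond, which leaves the alkene `C[C:9](C)=[C:4](C)C`, with two methyl groups on each of C4 and C9.

On geometries from B3LYP-D3(BJ)/def2-SVP throughout: electronic energies in the gas phase, with barriers from the reactant at its lowest located minimum. 35.9 kcal/mol at M06-2X/def2-TZVP, 33.9 kcal/mol at ωB97M-V/def2-TZVP: this step's barrier moves by -2.0 kcal/mol between the two. Over 73 steps of the class, computed alike, that change has a median of -1.6 kcal/mol; its middle eight tenths run from -2.0 kcal/mol to -1.1 kcal/mol: this step lies at the lower edge of that span. A next step of this class computed alike: its barrier at M06-2X/def2-TZVP plus the class's median, give or take 0.5 kcal/mol, is what to expect at ωB97M-V/def2-TZVP: it held in eight of ten or more of these steps. For this step too the sum came within the allowance: 34.3 kcal/mol, 0.4 kcal/mol from its barrier at ωB97M-V/def2-TZVP; taken as it is, the barrier at M06-2X/def2-TZVP misses that at ωB97M-V/def2-TZVP by 2.0 kcal/mol; this step is one of the 73 steps counted.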